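`C[CH:7]=[C:1]=O.CC(C)(C)OC[CH:3]=[O:2]>>CC(C)(C)OC[C@@H:3]1[C@@H:7](C)[C:1](=O)[O:2]1`

`O=[C:1]=[CH:7]Br.CC(C)(C)OC[CH:3]=[O:2]>>CC(C)(C)OC[C@@H:3]1[C@@H:7](Br)[C:1](=O)[O:2]1`

The two reactions drawn here belong to one class: read from left to right, each is a [2+2] cycloaddition of a ketene with a carbonyl compound to a beta-lactone.

The single change between the two structures is the group on C7 of the ketene: a methyl group in the methyl member, a bromine atom in the bromo member. Besides that group, C7 holds one hydrogen and a double bond to C1, and C1 is double-bonded to the ketene oxygen. The partner in both members is tert-butoxyacetaldehyde, whose carbonyl carbon C3 is double-bonded to O2 and bears a methylene group linked through an ether oxygen to a tert-butyl group. Both members form the same two bonds: C7-C3 joins the ketene to the aldehyde carbon, and C1-O2 joins the central ketene carbon to the aldehyde oxygen. No bond breaks outright: C7-C1 drops to a single bond, and C3-O2 drops to a single bond. The changed group therefore sits directly on an atom that gains a bond. The product of each member is a four-membered lactone ring of three carbons and one oxygen. In that ring, C1 is the carbonyl carbon, and C3 bears the tert-butoxymethyl side chain; C3 and C7 are both drawn with a defined configuration.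

Two barriers that lie 1.0 kcal/mol or less apart count as too close to call; all barriers here come from one level, B3LYP-D3(BJ)/def2-SVP, in the gas phase; both kinds of energy are computed on one set of geometries, optimised at B3LYP-D3(BJ)/def2-SVP, with the harmonic frequencies from there; for either member a barrier is the height above the separated molecules; for the free energies every molecule counts as an ideal gas at 1 atm and 298.15 K; two freely moving molecules have become one body at the saddle point, which trades translation and rotation for vibration, and the free energy counts this trade where the electronic energy does not. For the methyl member the barrier in electronic energy is 18.6 kcal/mol, for the bromo member it is 14.0 kcal/mol; between the two lies a gap of 4.6 kcal/mol, the bromo member being the lower. In free energy, the methyl member has a barrier of 32.3 kcal/mol and the bromo member one of 27.9 kcal/mol; the bromo member's is the lower by 4.4 kcal/mol. The change from electronic energy to free energy moves the methyl member's barrier by +13.7 kcal/mol and the bromo member's by +13.9 kcal/mol; taken as the bromo member's barrier less the methyl member's, the gap is -4.6 kcal/mol in electronic energy and -4.4 kcal/mol in free energy, a move of 0.2 kcal/mol. Across 461 counted pairs of 357 reactions in this class, barriers move by 14.1 kcal/mol in the median, gaps by 0.3 kcal/mol, each taken without its sign; in eight of ten pairs the gap moves by 0.8 kcal/mol at most; among the 338 pairs with a called gap in electronic energy the order is the same in free energy for 325, the other way round for none and too close to call for 13; this pair is one of those counted. Where a further pair of the class comes in, the gap in electronic energy carries over to free energy as it is, within 0.8 kcal/mol in eight cases of ten; a single barrier is another matter: its median move, 14.1 kcal/mol, is at least twice the gap's, 0.3 kcal/mol; none of these numbers says how accurate the harmonic treatment is. The gap of this pair moves by 0.2 kcal/mol, which lies within the 0.8 kcal/mol that covers eight cases of ten; and the order stands: the lower barrier is the bromo member's in electronic energy and in free energy.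

How often such an estimate holds was counted on some computed cases of the class; for further cases it may hold less often.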